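Begin at the reactant end of the path, before any bond has started to change: two separate molecules, each exactly as drawn on the left of the scheme. The whole step reads `[CH:4]#[N+:9][CH2-:3].C[C:5]#[C:6]C1OCCO1>>C[C:5]1=[C:6](C2OCCO2)[CH:4]=[N:9][CH2:3]1`. As drawn, from left to right, this step is a 1,3-dipolar cycloaddition of a nitrile ylide to an alkyne.

Take the nitrile ylide first, `[CH:4]#[N+:9][CH2-:3]`, a chain of three heavy atoms. C4 carries one hydrogen and is triple-bonded to N9 as drawn. N9 sits in the middle with the formal positive charge, and a single bond joins it to C3. C3 is a methylene end with the formal negative charge. Hydrogen is all that the two ylide ends carry, one on C4 and two on C3, so the two ends differ by one hydrogen and by the formal charge.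

Then the alkyne, `C[C:5]#[C:6]C1OCCO1`. C5 and C6 are its two triple-bonded carbons. C5 carries a methyl group. C6 carries a cyclic acetal group, attached through the acetal carbon, which bears one hydrogen and both oxygens. That group's ring has five members, two oxygens and three carbons. The two oxygens therefore stand on the carbon next to C6, and the alkyne has different groups at its two ends.

Now the pairing of the ends, read off the labels. C4-C6 forms, which joins the ylide end with one hydrogen to the alkyne carbon with the acetal group. C3-C5 forms, which joins the methylene end to the alkyne carbon with the methyl group. Two bonds form and none breaks. C6-C5 drops to a double bond, triple on the left of the scheme and double on the right.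

The product is `C[C:5]1=[C:6](C2OCCO2)[CH:4]=[N:9][CH2:3]1`, and it has a new five-membered ring of four carbons and one nitrogen. Going round it, the atoms are C5, C6, C4, N9 and C3, and then back to C5. The methyl group stays on C5 and the acetal group stays on C6, so both stand on the two carbons of the ring's C6-C5 double bond. C4 keeps its hydrogen and is double-bonded to N9 as drawn. C3 keeps its two hydrogens and is now a ring methylene between N9 and C5. The formal charges of the ylide are gone from the drawn product.

At B3LYP-D3(BJ)/def2-SVP in the gas phase: electronic energies, counted from the complex of the two partners; a bond's progress is the share made of its change in Wiberg bond order between the path's two ends. This step's barrier is 11.6 kcal/mol and its reaction energy -88.2 kcal/mol. The saddle point has C4-C6 at 2.38 Å (bond order 0.21) and C3-C5 at 2.54 Å (bond order 0.19). There the two forming bonds have come 19% of their way on the mean; in its class, 94 steps computed alike, the median is 18% and eight of ten lie between 15% and 20%: this step lies at the upper edge of that span, within a point of its end. Of these steps the half with a reaction energy of -88.7 kcal/mol or under has its saddle points at a median of 17%, the other half at 19%: in this class the bonds have come less far at the saddle points of the more downhill steps; this step is of the less downhill half. Taken class by class, 159 classes computed alike: the classes' saddle points lie at a median of 26% in the third with the most downhill median reaction energies (-108.0 kcal/mol to -34.6 kcal/mol), 39% in the middle third, 51% in the third at the uphill end (-9.5 kcal/mol to +38.3 kcal/mol); this step's class, at -88.7 kcal/mol, belongs to the first third; for related steps textbooks know this direction, the more downhill the earlier the saddle point, as the Hammond postulate. Within 3 points of the median of this step's class: there lie eight of ten or more of its steps, and so much a next step of the class has to allow for; less far the more downhill that next step is.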